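`C[C:5]([CH:6]=[CH2:4])=[CH2:2].O=[N+]([O-])/[CH:3]=[CH:9]/C(F)(F)F`

Six atoms make up the ring I have to watch: C2, C5, C6, C4, C3 and C9. I write the step down as drawn: `C[C:5]([CH:6]=[CH2:4])=[CH2:2].O=[N+]([O-])/[CH:3]=[CH:9]/C(F)(F)F>>C[C:5]1=[CH:6][CH2:4][C@H:3]([N+](=O)[O-])[C@@H:9](C(F)(F)F)[CH2:2]1`. As drawn, from left to right, this step is a Diels-Alder reaction. Partner A is `[CH2:4]=[CH:6][C:5](=[CH2:2])C`, which bears C2, C4, C5 and C6, and partner B is `O=[N+]([O-])/[CH:3]=[CH:9]/C(F)(F)F`, which bears C3 and C9.

Now I read the drawing. Partner A has two double bonds, C5-C2 and C4-C6. C5 carries the methyl group. Partner B has one double bond, C3-C9. C3 carries the nitro group, and C9 carries the trifluoromethyl group. Both ends of that double bond bear a group.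

Next, the bonds. C4 joins C3 and C2 joins C9, so two bonds form and a ring of six carbons closes. C6-C5 rises to a double bond. C4-C6 drops to a single bond. C5-C2 drops to a single bond. C3-C9 drops to a single bond. In the product, the methyl group sits on the ring double bond, and the nitro and trifluoromethyl groups stand on neighbouring ring carbons.

That leaves my questions. How long are the two new bonds at the saddle point? Which partner gives up electrons? How high is the climb, and where does the step end?

I go to the saddle point. This transition state is exo. The optimised structure has C4-C3 at 2.46 Å and C2-C9 at 2.13 Å at the transition state. The product has C4-C3 at 1.54 Å at the product end of the path and C2-C9 at 1.55 Å. The saddle point itself carries a single imaginary frequency of 377i cm-1.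

Next I turn to bond orders, and the charges are IAO charges and the bond orders are of Wiberg's kind, in the IAO basis, at B3LYP-D3(BJ)/def2-SVP. At the saddle point I read a C4-C3 bond order of 0.24 at the transition state and a C2-C9 bond order of 0.40. How far has each come? C4-C3 has covered 23% of the way to its product bond order, and C2-C9 has covered 40% of the way to its product bond order. C2-C9 is further along than C4-C3 at the transition state. I also note a synchronicity of 0.74 at the transition state. And the old bonds? In partner A I find a C6-C5 bond order of 1.29 at the transition state and a C5-C2 bond order of 1.45. In partner B I find a C3-C9 bond order of 1.45.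

Where does this place the saddle point on the path? On average the two forming bonds stand at 31% of their change in bond order. The transition state is early. The path has a single stage.

Which partner gives electrons? Partner A has given up 0.22 e of charge at the transition state, and partner B has taken up 0.22 e of charge at the transition state. I check the frontier orbitals too: the gap from the HOMO of partner B to the LUMO of partner A at B3LYP-D3(BJ)/def2-SVP, 7.9 eV, is larger than the gap from the HOMO of partner A to the LUMO of partner B at B3LYP-D3(BJ)/def2-SVP, 3.1 eV.

Now the energy. Here the level is ωB97M-V/def2-TZVP//B3LYP-D3(BJ)/def2-SVP in the gas phase, energies are told in electronic energy and a barrier is measured from the separated molecules, save where something else is named. How high is the barrier? The calculation gives a barrier of 11.3 kcal/mol at ωB97M-V/def2-TZVP//B3LYP-D3(BJ)/def2-SVP in the gas phase, in electronic energy, above the separated molecules. What does bending each partner cost? The 16.2 kcal/mol of electronic energy to distort partner A, the 11.9 kcal/mol of electronic energy to distort partner B and the electronic interaction energy of -25.1 kcal/mol between them add up to the barrier of 3.0 kcal/mol in electronic energy above the separated molecules at B3LYP-D3(BJ)/def2-SVP in the gas phase. Where does the step end? It closes with a -55.6 kcal/mol reaction energy at ωB97M-V/def2-TZVP//B3LYP-D3(BJ)/def2-SVP in the gas phase, in electronic energy, between the separate, relaxed molecules of the two sides.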